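Student: How close can somebody come to the boat transition state of this allyl transfer with nothing but the drawn structures?

The forecaster could see the two molecules, the product, the list of bonds that change, and the fact that the reacting atoms form a ring of six atoms in a boat shape. It could see no energy, no length and no bond order of the calculation. The reaction is `CO[B:5](OC)[CH2:7]/[CH:9]=[CH:1]/Cl.C[CH:8]=[O:2]>>CO[B:5](OC)[O:2][C@@H:8](C)[C@H:1](Cl)[CH:9]=[CH2:7]`, and partner A is `CO[B:5]([CH2:7]/[CH:9]=[CH:1]/Cl)OC`, which bears C1, B5, C7 and C9, and partner B is `C[CH:8]=[O:2]`, which bears O2 and C8. As drawn, C1-C8 forms, B5-O2 forms, and C7-B5 breaks. Within the allyl unit, C9-C7 rises to a double bond, and C1-C9 drops to a single bond. In the aldehyde, O2-C8 drops to a single bond.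

Now the reasoning. The forecaster pictured boron as an internal Lewis acid that would take up the carbonyl oxygen while the chlorine-bearing carbon attacks the carbonyl carbon. The forecaster reasoned that the boat would place the methoxy groups and the aldehyde's methyl group in eclipsed positions, so it expected a barrier above that of a chair. The forecaster thought that chlorine would draw electron density from the attacking carbon, and it reasoned that the methoxy groups would damp the acidity of boron. Both effects were expected to add to the barrier counted from the complex. On geometry, the forecaster argued that oxygen coordination should run in front of the other changes, so the boron-oxygen contact should already be close to a bond. The carbon-boron bond was expected to be stretched only somewhat. Weighing the partly made and partly broken bonds, the forecaster concluded that the saddle point would lie near the middle of the path.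

Let us turn to the optimised structure, starting with the contact between boron and oxygen. The saddle point has a B5-O2 distance of 1.55 Å at the transition state, and the forecast of 1.62 Å for B5-O2 came out 0.07 Å too long, which counts as a hit. The bond that gives way shows a C7-B5 distance of 1.81 Å. On that distance, the forecast of 1.86 Å for C7-B5 came out 0.05 Å too long, which counts as a hit. For the carbon-carbon contact the geometry has a C1-C8 distance of 2.23 Å.

The height of the climb needs a convention: barriers are counted from the complex of the two partners; unless something else is named they are given in free energy (low modes after Grimme, 1 M), in the gas phase, at M06-2X/def2-TZVP//B3LYP-D3(BJ)/def2-SVP. With that settled, the calculation gives a 22.2 kcal/mol barrier in free energy (low modes after Grimme, 1 M) above the complex of the two partners at M06-2X/def2-TZVP//B3LYP-D3(BJ)/def2-SVP in the gas phase. The blind forecast of 20.0 kcal/mol for the barrier in free energy (low modes after Grimme, 1 M) above the complex of the two partners at M06-2X/def2-TZVP//B3LYP-D3(BJ)/def2-SVP in the gas phase came out 2.2 kcal/mol too low.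

What remains is where on the path this structure stands, and that is read from bond orders; the bond orders are of Wiberg's kind, in the IAO basis and the charges are IAO charges, at B3LYP-D3(BJ)/def2-SVP. Bond by bond, B5-O2 has covered 64% of the way to its product bond order at the transition state, while C1-C8 has covered 33% of the way to its product bond order and C7-B5 has covered 34% of the way to its product bond order. Over all of them, the three forming and breaking bonds have made 43% of their change in bond order on average. As to the position, the blind forecast that the transition state would be central holds: the saddle point is central.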